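How high is the barrier of the step `C[CH2:7][C:2](=O)O.[H]/[N:4]=[N:3]\[H]>>C[CH3:7].O=[CH:2]O.[N:4]#[N:3]`, and what does its transition state look like?

On seeing the structures, the forecaster reasoned that this was a concerted transfer of two hydrogens across a carbon-carbon single bond. Read from the drawing, H3 goes from N3 to C7, H4 goes from N4 to C2, C7-C2 breaks, and the two nitrogens leave joined by a triple bond. C2 is the carboxyl carbon, and C7 is the methylene carbon bearing a methyl group.

The forecaster reasoned that the hydrogens had to reach two saturated, tetrahedral carbons while a full sigma bond between them was severed, but it was mistaken about C2, which is unsaturated and trigonal. It expected the carboxyl group to help C2 accept a hydrogen as its bond to C7 weakened, since the carbonyl oxygen could take up electron density. The simple alkyl carbon C7 was expected to get no such help. The forecaster thought the ethyl group would offer only weak inductive stabilisation. The forecaster pictured the cyclic arrangement wrapping around an unexposed bond, and it reasoned that C7-C2 would have to stretch before the new carbon-hydrogen bonds gained strength. The forecaster judged that these costs would decide the barrier. For the two bonds of the H3 transfer, it expected a position roughly midway, with N3-H3 lengthened and C7-H3 still long. The forecaster argued that the energy released on forming dinitrogen would pull the saddle point toward the reactants, and it reasoned that cleaving the sigma bond would demand heavy distortion. It concluded that the transition state would be central.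

Partner A is `[H]/[N:4]=[N:3]\[H]`, which bears N3, N4, H3 and H4, and partner B is `C[CH2:7][C:2](=O)O`, which bears C2 and C7. At the transition state the reacting atoms form a ring of six atoms: C7, C2, H4, N4, N3 and H3. In the calculation, the path has a single stage.

For the transfer of H3, the path opens with N3-H3 at 1.05 Å at the reactant end of the path, and the saddle point has N3-H3 at 1.15 Å at the transition state. The forecast of 1.22 Å for N3-H3 came out 0.07 Å too long, which counts as a hit. On the receiving side the optimised structure has C7-H3 at 1.58 Å, on the way to C7-H3 at 1.10 Å at the product end of the path. The blind forecast of 1.50 Å for C7-H3 at the transition state came out 0.08 Å too short, which counts as a hit.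

The transfer of H4 runs from N4-H4 at 1.05 Å at the reactant end of the path to N4-H4 at 1.34 Å at the transition state. At its carbon end stands C2-H4 at 1.32 Å, with C2-H4 at 1.11 Å at the product end of the path still to come. For the carbon-carbon bond, the path opens with C7-C2 at 1.51 Å at the reactant end of the path, and the saddle point has C7-C2 at 1.95 Å at the transition state.

On the electronic side, the charges are IAO charges and the bond orders are of Wiberg's kind, in the IAO basis, at B3LYP-D3(BJ)/def2-SVP. The saddle point carries a bond order of 0.51 for C7-C2 at the transition state and a bond order of 2.32 for N3-N4. C7-H3 has covered 24% of the way to its product bond order, and N3-H3 has covered 28% of the way to its product bond order. C2-H4 has covered 52% of the way to its product bond order, and N4-H4 has covered 51% of the way to its product bond order. C7-C2 has covered 48% of the way to its product bond order, and along the path C2-H4 and C7-C2 change together. The several forming and breaking bonds have made 41% of their change in bond order on average at the transition state. The blind forecast that the transition state would be central holds: the transition state is central. As for the charge, partner A has given up 0.22 e of charge at the transition state, and partner B has taken up 0.22 e of charge at the transition state.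

The energies come next. Unless something else is named, an energy here is an electronic energy at M06-2X/def2-TZVP on geometries from B3LYP-D3(BJ)/def2-SVP in the gas phase, and a barrier is counted from the separated molecules. The overall change comes to a reaction energy of -53.0 kcal/mol in electronic energy between the separate, relaxed molecules of the two sides at M06-2X/def2-TZVP//B3LYP-D3(BJ)/def2-SVP in the gas phase. Split by partner, the 30.1 kcal/mol of electronic energy to distort partner A, the 57.4 kcal/mol of electronic energy to distort partner B and the electronic interaction energy of -32.7 kcal/mol between them add up to the barrier of 54.8 kcal/mol in electronic energy above the separated molecules at B3LYP-D3(BJ)/def2-SVP in the gas phase. For the barrier itself, on the geometries optimised at B3LYP-D3(BJ)/def2-SVP, the saddle point's and those of the minima on both sides, the barrier in electronic energy above the separated molecules in the gas phase comes to 54.8 kcal/mol at B3LYP-D3(BJ)/def2-SVP, 66.1 kcal/mol at ωB97M-V/def2-TZVP and 64.7 kcal/mol at M06-2X/def2-TZVP. The blind forecast of 55.0 kcal/mol for the barrier in electronic energy above the separated molecules at M06-2X/def2-TZVP//B3LYP-D3(BJ)/def2-SVP in the gas phase came out 9.7 kcal/mol too low.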